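I start from the drawing: `COC(=O)O[C@@H]1C[C@H:2]2[CH:4]=[CH:6][C@@H:9]1[C:7](=O)[O:5]2>>O=[C:7]=[O:5].COC(=O)O[C@@H]1C[CH:2]=[CH:4][CH:6]=[CH:9]1`. The forecaster thought that the two breaking bonds would not be equivalent. As drawn, from left to right, this step is a retro-Diels-Alder loss of carbon dioxide from the bicyclic adduct of a 2-pyrone and an alkene.

I read the structure before going on. A six-membered carbon ring carries a bridge of C7 and O5 that links C9 to C2. C7 also holds a carbonyl oxygen. The ring has one double bond, C6-C4. The carbonate group stands on the ring carbon next to C9. Two bonds break: C9-C7 and C2-O5. O5-C7 rises to a double bond. C9-C6 and C4-C2 each rise to a double bond. C6-C4 drops to a single bond. I commit to that picture.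

The forecaster reasoned that the carbon-oxygen bond would be the more polar and the weaker of the two. It expected negative charge on O5 to spread over the departing fragment as that bond stretched. It pictured C2 taking on allylic cation character next to the remaining double bond. The forecaster argued that C9-C7 would stretch less, since its cleavage would gain less stabilization until the oxygen end had moved. It concluded that C2-O5 would be noticeably longer than C9-C7 at the transition state. The forecaster guessed a length for each of the two bonds on this reasoning.

The carbonate group should be a mild withdrawing group that would neither assist strongly nor block the step. The forecaster reasoned that two bonds would have to stretch before the new diene and the linear product repaid anything. It guessed a barrier from that. The forecaster assumed that the step would release energy overall and free a small molecule, so it expected a transition state that would not lie late. It guessed a saddle point around the middle of the path.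

Now the calculation. Here the level is ωB97M-V/def2-TZVP//B3LYP-D3(BJ)/def2-SVP in the gas phase, energies are told in electronic energy and a barrier is measured from the reactant at its lowest located minimum, save where something else is named. The height comes first. Keeping the structures of the saddle point and of the minima on both sides as B3LYP-D3(BJ)/def2-SVP gave them, the barrier in electronic energy above the reactant at its lowest located minimum in the gas phase is 31.6 kcal/mol at B3LYP-D3(BJ)/def2-SVP, 29.4 kcal/mol at B3LYP-D3(BJ)/def2-TZVP, 39.2 kcal/mol at M06-2X/def2-TZVP, 36.1 kcal/mol at ωB97X-D/6-311+G(d,p) and 38.6 kcal/mol at ωB97M-V/def2-TZVP. The blind forecast of 33.0 kcal/mol for the barrier in electronic energy above the reactant at its lowest located minimum at ωB97M-V/def2-TZVP//B3LYP-D3(BJ)/def2-SVP in the gas phase came out 5.6 kcal/mol too low.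

Next I go to the saddle point itself. It has a single imaginary frequency of 527i cm-1. Of the stretching of the two breaking bonds in the imaginary mode, C9-C7 makes up 61%.

I take the carbon-carbon bond now. It opens with a C9-C7 distance of 1.53 Å at the reactant end of the path and arrives at a C9-C7 distance of 1.79 Å at the transition state. The forecast of 2.15 Å for C9-C7 came out 0.36 Å too long.

The carbon-oxygen bond is next. I read a C2-O5 distance of 1.45 Å at the reactant end of the path and then a C2-O5 distance of 2.18 Å at the transition state. The forecast of 2.30 Å for C2-O5 came out 0.12 Å too long, which counts as a hit.

Lengths are settled, so I move to bonding. The charges are IAO charges and the bond orders are of Wiberg's kind, in the IAO basis, at B3LYP-D3(BJ)/def2-SVP. The two breaking bonds stand at a bond order of 0.59 for C9-C7 at the transition state and a bond order of 0.28 for C2-O5. Around the carbon ring I read a bond order of 1.26 for C9-C6, a bond order of 1.43 for C4-C2 and a bond order of 1.45 for C6-C4. In the departing fragment I read a bond order of 1.51 for O5-C7.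

How far along is the saddle point? C9-C7 has covered 37% of the way to its product bond order. Then the other bond: C2-O5 has covered 69% of the way to its product bond order. The two breaking bonds have made 53% of their change in bond order on average. The blind forecast that the transition state would be central holds: the saddle point is central.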